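`O=[S@@:7](c1ccccc1Cl)[O:6][CH2:1][CH:9]=[CH2:4]`

Note to self: start with the reacting atoms and what sits on them. S7 carries a doubly bonded oxygen, a chlorophenyl ring with its chlorine on the carbon next to the one bonded to sulfur, and the single-bonded O6. O6 holds the methylene carbon C1, C1 is joined to C9, and C9 is double-bonded to the terminal methylene C4. The whole step as drawn: `O=[S@@:7](c1ccccc1Cl)[O:6][CH2:1][CH:9]=[CH2:4]>>O=[S@:7](c1ccccc1Cl)([CH2:4][CH:9]=[CH2:1])=[O:6]`. The step drawn here, read from left to right, is a [2,3] rearrangement of an allyl sulfinate to an allyl sulfone.

As drawn, C4-S7 forms and C1-O6 breaks. C9-C1 rises to a double bond, C4-C9 drops to a single bond, and O6-S7 rises to a double bond. The atoms to watch are S7, O6, C1, C9 and C4; at the transition state they form a ring of five atoms. Open questions: do the bonds change in one stage or in two? Does C1-O6 go first, or C4-S7? Where between reactant and product does the transition state lie? And which atoms take up the charge as the carbon-oxygen bond stretches?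

Convention for everything on bonds and charges: the bond orders are of Wiberg's kind, in the IAO basis and the charges are IAO charges, at B3LYP-D3(BJ)/def2-SVP. The saddle point has a single imaginary frequency of 319i cm-1, and its geometry shows C4-S7 at 2.49 Å and C1-O6 at 2.09 Å at the transition state. For scale, the path starts with C1-O6 measuring 1.43 Å at the reactant end of the path and closes with C4-S7 measuring 1.84 Å at the product end of the path.

How far has each bond come? C4-S7 stands at 33% of its change in bond order at the transition state, and C1-O6 stands at 64% of its change in bond order. As for the sequence, along the path C1-O6 changes before C4-S7, and along the path the bonds change in one stage. Placing the saddle point on the path, the two forming and breaking bonds have made 48% of their change in bond order on average at the transition state, and the transition state is central. What moves in the imaginary mode? C1-O6 makes up 83% of the stretching of the two forming and breaking bonds in the imaginary mode.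

Now the charge question. The oxygen side has O6 with a charge of -0.56 e at the reactant end of the path and O6 with a charge of -0.74 e at the transition state. The sulfur side has S7 with a charge of 1.25 e at the reactant end of the path and S7 with a charge of 1.46 e at the transition state.

Last, the energy of the step. Energies are given in electronic energy at ωB97M-V/def2-TZVP//B3LYP-D3(BJ)/def2-SVP in the gas phase, unless something else is named, and a barrier is counted from the minimum at the reactant end of the path. The calculation puts the climb at a 35.2 kcal/mol barrier in electronic energy above the minimum at the reactant end of the path at ωB97M-V/def2-TZVP//B3LYP-D3(BJ)/def2-SVP in the gas phase. For where the step ends, the computed value is a reaction energy of -7.1 kcal/mol in electronic energy between the minima at the two ends of the path at ωB97M-V/def2-TZVP//B3LYP-D3(BJ)/def2-SVP in the gas phase.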